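`C[S:5]c1cccc(Cl)c1.C[C:6](=[O:4])[O:9][OH:2]`

Notes to self: sulfide plus peracid, one saddle point, three levels.

S5 carries a methyl group and an aromatic ring with a chlorine meta to the sulfur. In the peracid, O2 carries H2 and is bonded to O9. O9 is bonded to C6, and C6 also bears a methyl group and the double bond to O4. Drawn out, the step is `C[S:5]c1cccc(Cl)c1.C[C:6](=[O:4])[O:9][OH:2]>>C[S@@:5](c1cccc(Cl)c1)=[O:2].C[C:6]([OH:4])=[O:9]`.

Reading across the arrow: two bonds form, S5-O2 and H2-O4, and two break, O2-H2 and O2-O9. O9-C6 rises to a double bond and C6-O4 drops to a single bond. The acid on the right has its hydrogen on O4 and its double bond to O9, and O2 ends up on sulfur.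

As drawn, from left to right, this step is an oxidation of a sulfide or thiophene at sulfur by a peracid. The barrier is computed for the neutral sulfide and the neutral peracid in the gas phase, so it gives no rate, and this step alone does not show how a sulfide compares with its sulfoxide.

The saddle point and the minima on both sides were optimised at B3LYP-D3(BJ)/def2-SVP, and every other level here is a single point on those structures. That leaves a few things to pin down. How high is the barrier at the level that found the saddle point? What do the other two levels give on the same structures? What happens to the reaction energy from level to level? And how far does each barrier lie from the first number?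

Convention for everything below: unless something else is named, barriers are counted from the separated molecules and given in electronic energy, in the gas phase, at B3LYP-D3(BJ)/def2-SVP.

Start with the level that located the structures. The saddle point comes with a 6.7 kcal/mol barrier at B3LYP-D3(BJ)/def2-SVP in the gas phase, in electronic energy, above the separated molecules. What does the same saddle point cost at M06-2X/6-31G(d)? On those geometries the calculation returns a 20.2 kcal/mol barrier at M06-2X/6-31G(d)//B3LYP-D3(BJ)/def2-SVP in the gas phase, in electronic energy, above the separated molecules. And at ωB97X-D/def2-TZVP? On the same geometries the answer is a 17.7 kcal/mol barrier at ωB97X-D/def2-TZVP//B3LYP-D3(BJ)/def2-SVP in the gas phase, in electronic energy, above the separated molecules.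

Now the two ends of the step, leaving the saddle point aside and keeping the same order of levels. The optimising level gives a -28.7 kcal/mol reaction energy at B3LYP-D3(BJ)/def2-SVP in the gas phase, in electronic energy, between the separate, relaxed molecules of the two sides. Next comes a -29.4 kcal/mol reaction energy at M06-2X/6-31G(d)//B3LYP-D3(BJ)/def2-SVP in the gas phase, in electronic energy, between the separate, relaxed molecules of the two sides. The third entry is a -42.7 kcal/mol reaction energy at ωB97X-D/def2-TZVP//B3LYP-D3(BJ)/def2-SVP in the gas phase, in electronic energy, between the separate, relaxed molecules of the two sides.

Back to the barrier, for the last question, with each single point placed against the optimising level. Set against B3LYP-D3(BJ)/def2-SVP, M06-2X/6-31G(d)//B3LYP-D3(BJ)/def2-SVP raises the barrier, counted from the separated molecules, by 13.5 kcal/mol; both barriers are in electronic energy in the gas phase. Then the second single point: set against B3LYP-D3(BJ)/def2-SVP, ωB97X-D/def2-TZVP//B3LYP-D3(BJ)/def2-SVP raises the barrier, counted from the separated molecules, by 11.0 kcal/mol; both barriers are in electronic energy in the gas phase.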